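`C[C@@H:4]1[CH2:7][C:2](c2c(F)c(F)c(F)c(F)c2F)=[N:6]1>>C/[CH:4]=[N:6]\[C:2](c1c(F)c(F)c(F)c(F)c1F)=[CH2:7]`

`COc1ccc([C:2]2=[N:6][C@H:4](C)[CH2:7]2)cc1>>COc1ccc([C:2](/[N:6]=[CH:4]\C)=[CH2:7])cc1`

Taken from left to right as drawn, the one reaction is a four-electron ring opening of a 1-azetine and so is the other.

One swap separates the two: the pentafluorophenyl member has a pentafluorophenyl ring on C2, and the 4-methoxyphenyl member has a 4-methoxyphenyl ring there. Every other atom in the drawings is common to both.

Left-hand side, each member: one molecule, a four-membered ring of three carbons and one nitrogen. Going round, that ring reads C2, N6, C4, C7, with the double bond between C2 and N6, a methyl group on the stereocentre C4, and C7 as a methylene.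

Right-hand side, each member: again one molecule, now an open chain with C7, C2, N6 and C4 in a row. C7 is the methylene end and the methyl group sits at the C4 end.

Bond changes, told once for both members: C7-C4 breaks, and the ring is gone. C7-C2 rises to a double bond, N6-C4 rises to a double bond, and C2-N6 drops to a single bond. No pair of atoms is newly joined on the right-hand side.

Where the swapped group sits: directly on C2 on both sides, so on an atom whose bonds change. On the left C2 is a ring atom; on the right it is an inner atom of the chain. The rest of the group is further off: in the 4-methoxyphenyl member the methoxy group stands on the aryl ring position opposite the attachment to C2, and in the pentafluorophenyl member fluorines occupy all five remaining aryl ring positions, two of them flanking that attachment.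

One definition serves both members: right-hand side less left-hand side, taken between the reactant and the product, each at its lowest located minimum; what is compared throughout is the electronic reaction energy in the gas phase; lower means further towards the negative; at 1.0 kcal/mol or less apart, two reaction energies are too close to call; the structures of reactants and products were optimised once, at B3LYP-D3(BJ)/def2-SVP, and both levels use them.

For the reaction energy at B3LYP/def2-SVP the calculation returns -1.8 kcal/mol for the pentafluorophenyl member and -0.5 kcal/mol for the 4-methoxyphenyl member; the pentafluorophenyl member's reaction energy is the lower of the two, by 1.3 kcal/mol.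

The pentafluorophenyl member's reaction energy at B3LYP-D3(BJ)/def2-SVP amounts to -3.4 kcal/mol, the 4-methoxyphenyl member's to -1.7 kcal/mol: the pentafluorophenyl member is lower in reaction energy by 1.7 kcal/mol.

Run the 4-methoxyphenyl member's reaction forwards and the pentafluorophenyl member's backwards, on paper: the energy of that exchange is the 4-methoxyphenyl member's reaction energy less the pentafluorophenyl member's.

The shifts from B3LYP/def2-SVP to B3LYP-D3(BJ)/def2-SVP are -1.6 kcal/mol (the pentafluorophenyl member) and -1.2 kcal/mol (the 4-methoxyphenyl member); the difference reads +1.3 kcal/mol at B3LYP/def2-SVP and +1.7 kcal/mol at B3LYP-D3(BJ)/def2-SVP and so changes by 0.4 kcal/mol.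

From 336 reactions of this class 399 pairs were formed and counted: the median sizes are 1.0 kcal/mol for the shift of a reaction energy and 0.3 kcal/mol for the change of a difference; in eight pairs out of ten the change stays at 0.7 kcal/mol or less; a lower member can be named at B3LYP/def2-SVP in 312 pairs: at B3LYP-D3(BJ)/def2-SVP the same member is lower in 297, the other in 1, and the call is too close in 14; that count includes this pair.

Looking ahead to the next pair of this class, carry the difference at B3LYP/def2-SVP over unchanged; eight times out of ten the difference at B3LYP-D3(BJ)/def2-SVP lies within 0.7 kcal/mol of that; the lower member stays the lower in 297 of 312 pairs that can be ranked; for a single reaction energy the median shift is 1.0 kcal/mol, two times the difference's 0.3 kcal/mol or more; agreement between the two settings is counted; the accuracy of either level is a separate matter.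

Held against that rule, this pair's difference changes by 0.4 kcal/mol, within the rule's 0.7 kcal/mol; and the pentafluorophenyl member keeps the lower reaction energy from B3LYP/def2-SVP to B3LYP-D3(BJ)/def2-SVP.

How often such an estimate holds was counted on some computed cases of the class; for further cases it may hold less often.

On the same geometries the more reliable ωB97M-V/def2-TZVP gives reaction energies of -0.2 kcal/mol for the pentafluorophenyl member and +2.3 kcal/mol for the 4-methoxyphenyl member. In electronic energy the step for the 4-methoxyphenyl member is therefore uphill, not downhill.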